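The bonds to be made and broken can be read straight off `CS[C:9](=[S:7])[O:5][CH2:6][CH2:2]c1ccoc1>>CS[C:9]([SH:7])=[O:5].c1cc([CH:2]=[CH2:6])co1`: H2-S7 forms, H2-C2 breaks and C6-O5 breaks. As drawn, from left to right, this step is a Chugaev elimination. The starting molecule, `CS[C:9](=[S:7])[O:5][CH2:6][CH2:2]c1ccoc1`, is a dithiocarbonate ester. Its carbon C9 carries three groups: a methylthio group, the doubly bonded sulfur S7, and the oxygen O5. A two-carbon chain hangs on O5. C6 is the methylene bonded to O5, and C2 is the methylene beyond it, which holds H2 and the furan ring. That ring has five members, one of them an oxygen, and C2 is attached to a ring carbon separated from the ring oxygen by one further carbon. The furan ring and the methylthio group have no bond on the list of changes, and both come through the step as drawn. The hydrogen H2 starts on C2 and ends on S7, at the other end of the chain of reacting atoms. At the saddle point, S7, C9, O5, C6, C2 and H2 form a ring of six atoms. The molecule comes apart into two products at C6-O5. In `[CH2:6]=[CH:2]c1ccoc1`, C2-C6 rises to a double bond, and the furan ring now bears a vinyl group. In `CS[C:9](=[O:5])[SH:7]`, O5-C9 rises to a double bond, C9-S7 drops to a single bond, and S7 now bears the former H2. Electronic energies in the gas phase, barriers from the reactant at its lowest located minimum; both levels on geometries from B3LYP-D3(BJ)/def2-SVP. 38.9 kcal/mol at B3LYP-D3(BJ)/def2-SVP, 44.4 kcal/mol at ωB97M-V/def2-TZVP: this step's barrier moves by +5.5 kcal/mol between the two. Eight of ten of the 105 steps of its class computed alike show a move between +5.3 kcal/mol and +7.5 kcal/mol, with a median of +6.2 kcal/mol: this step lies inside that span. The barrier at B3LYP-D3(BJ)/def2-SVP with the class's median added came within 1.3 kcal/mol of the barrier at ωB97M-V/def2-TZVP in eight of ten or more of these steps: allow for as much on a next step of the class. For this step the sum is 45.1 kcal/mol and the barrier at ωB97M-V/def2-TZVP 44.4 kcal/mol: 0.7 kcal/mol apart, within the allowance; taken as it is, the barrier at B3LYP-D3(BJ)/def2-SVP misses that at ωB97M-V/def2-TZVP by 5.5 kcal/mol; this step is one of the 105 steps counted.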